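`C[C:1]1=[C:6](C(F)(F)F)[C:10](=[O:3])[C:5](=[O:9])[N:2]1C>>C/[C:1]([C:6](C(F)(F)F)=[C:10]=[O:3])=[N:2]\C.[C-:5]#[O+:9]`

`CCOC(=O)[C:6]1=[C:1](C)[N:2](C)[C:5](=[O:9])[C:10]1=[O:3]>>CCOC(=O)[C:6](/[C:1](C)=[N:2]/C)=[C:10]=[O:3].[C-:5]#[O+:9]`

One class holds both reactions shown: taken from left to right as drawn, either one is a loss of carbon monoxide from a pyrrole-2,3-dione to an imidoylketene.

One group separates the two structures: the trifluoromethyl member has a trifluoromethyl group on C6, and the ethoxycarbonyl member has an ethoxycarbonyl group there. On the left-hand side of each reaction stands a single molecule, a five-membered ring made of N2, C1, C6, C10 and C5, with O3 on C10 and O9 on C5. On the right-hand side stand two molecules: an open chain running from N2 through C1 and C6 to C10 and O3, and carbon monoxide, made of C5 and O9. Two bonds are gone on the right-hand side: N2-C5 and C5-C10. N2-C1 rises to a double bond. C10-C6 rises to a double bond. C5-O9 rises to a triple bond. C6-C1 drops to a single bond. On both sides the changed group stands on C6, itself an atom whose bonds change, and next to C1 and C10, whose bonds change as well. In the ring, C10 stands between C6 and C5 on one side, C1 and N2 on the other.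

Structures are not part of the comparison: reactants and products are the gas-phase ones in both media; two reaction energies within 1.0 kcal/mol of each other are too close to call; otherwise the more negative one is named as the lower; only the medium changes; the reaction energies stay electronic and at B3LYP-D3(BJ)/def2-SVP; either member's reaction energy is a difference between the separate, relaxed molecules of the two sides: right-hand side less left-hand side.

In the gas phase the trifluoromethyl member shows a reaction energy of 43.0 kcal/mol, the ethoxycarbonyl member one of 41.7 kcal/mol, so that the ethoxycarbonyl member lies 1.3 kcal/mol lower.

For the reaction energy in a conductor-like polarizable continuum model of toluene the calculation returns 46.6 kcal/mol for the trifluoromethyl member and 45.3 kcal/mol for the ethoxycarbonyl member; the ethoxycarbonyl member's reaction energy is the lower of the two, by 1.3 kcal/mol.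

On paper, the ethoxycarbonyl member's reaction forwards and the trifluoromethyl member's backwards add up to an exchange, whose energy is the ethoxycarbonyl member's reaction energy less the trifluoromethyl member's.

On going from the gas phase to the conductor-like model of toluene the reaction energy of the trifluoromethyl member shifts by +3.6 kcal/mol, the one of the ethoxycarbonyl member by +3.6 kcal/mol; the difference is -1.3 kcal/mol both times: unchanged to the tenth.

The count for this class covers 202 pairs built from 139 reactions: 0.4 kcal/mol is the median size of a difference's change, 2.3 kcal/mol that of a reaction energy's shift; in eight pairs out of ten the change is 0.8 kcal/mol or less; of 150 pairs with a lower member in the gas phase, that member is still the lower in the conductor-like model of toluene in 139, the other one in none, and the call is too close in 11; this pair is part of that count.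

Looking ahead to the next pair of this class, take the difference as it stands in the gas phase and use that value in the conductor-like model of toluene: eight pairs out of ten stay within 0.8 kcal/mol; the lower member stays the lower in 139 of 150 pairs that can be ranked; for a single reaction energy the median shift is 2.3 kcal/mol, two times the difference's 0.4 kcal/mol or more; what is measured is the change of medium, not the error of the continuum model.

The rule holds exactly here: the difference is the same to the tenth at both settings; and the ethoxycarbonyl member keeps the lower reaction energy from the gas phase to the conductor-like model of toluene.

How often such an estimate holds was counted on some computed cases of the class; for further cases it may hold less often.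

With the geometries unchanged, a better level, ωB97M-V/def2-TZVP, gives gas-phase reaction energies of +32.6 kcal/mol for the trifluoromethyl member and +31.4 kcal/mol for the ethoxycarbonyl member.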